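`CS[C:8](=[S:3])[O:5][C@@H:4]1CC[CH2:6]1`

H6-S3, H6-C6 and C4-O5 are the bonds to be made and broken in `CS[C:8](=[S:3])[O:5][C@@H:4]1CC[CH2:6]1>>CS[C:8]([SH:3])=[O:5].C1C[CH:6]=[CH:4]1`. The step drawn here, read from left to right, is a Chugaev elimination.

The left side is one molecule, the xanthate ester `CS[C:8](=[S:3])[O:5][C@@H:4]1CC[CH2:6]1`, built on a cyclobutane ring of four carbons. The right side is two molecules: `CS[C:8]([SH:3])=[O:5]`, which carries a thiol hydrogen, and cyclobutene, `C1C[CH:6]=[CH:4]1`. H6 is drawn on the ring carbon C6 in the reactant and on S3 in the product, where S3 is the sulfur double-bonded to C8 in the ester. H6-S3 is the new bond and H6-C6 is lost. C4-O5 breaks as well, which takes the oxygen off the ring. C6 and C4 are bonded ring carbons, and C6-C4 rises to a double bond. On the other fragment, O5-C8 rises to a double bond and C8-S3 drops to a single bond. The remaining substituent at C8 is a methylthio group, and C6 is a ring methylene carbon.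

Both reaction energies are differences between the separate, relaxed molecules of the two sides, product side less reactant side; the geometries, the harmonic frequencies and the energies all come from one level, B3LYP-D3(BJ)/def2-SVP in the gas phase; throughout this class one molecule becomes two. This step's reaction energy is 21.1 kcal/mol in electronic energy and 15.9 kcal/mol with zero-point energy: a correction of -5.2 kcal/mol. Zero-point energy is what vibrations hold even at absolute zero; two molecules made from one have fewer vibrations together than the one had. Across all classes, over 8,144 computed steps in which one molecule becomes two (none larger than 24 non-hydrogen atoms), the median of the corrections is -3.8 kcal/mol and four in five fall between -5.0 kcal/mol and -2.4 kcal/mol; where no class is known, take 3.8 kcal/mol off the electronic reaction energy and keep a margin of 1.4 kcal/mol. -5.0 kcal/mol is the median correction of 152 counted steps of this one class; four in five of them lie from -5.5 kcal/mol to -4.5 kcal/mol; the step told here stands inside that range. To estimate the reaction energy with zero-point energy of a further step of this class, take 5.0 kcal/mol off its electronic reaction energy and allow 0.5 kcal/mol (how far that range reaches from its median); a margin here is on the correction alone, not on the reaction energy's own accuracy. On this step the coarser rule gives 17.3 kcal/mol against 15.9 kcal/mol computed: 1.4 kcal/mol apart, inside the coarser rule's margin of 1.4 kcal/mol. The class's rule yields 21.1 kcal/mol less 5.0 kcal/mol, that is 16.1 kcal/mol, and leaves 0.2 kcal/mol to the computed 15.9 kcal/mol: inside the class's margin of 0.5 kcal/mol; of the two the class's rule lands nearer.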